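`O=[C:2]1[CH2:1]/[C:9](=C\Cc2ccccc2)[O:8]1`

The bonds to be made and broken among C1, C2, O8 and C9 are read from the reaction as drawn: `O=[C:2]1[CH2:1]/[C:9](=C\Cc2ccccc2)[O:8]1>>O=[C:2]=[CH2:1].C(Cc1ccccc1)=[C:9]=[O:8]`. The step drawn here, read from left to right, is a [2+2] cycloreversion of a 4-alkylidene beta-lactone to two ketenes. The reactant `O=[C:2]1[CH2:1]/[C:9](=C\Cc2ccccc2)[O:8]1` is built on a four-membered ring of C1, C2, O8 and C9. C2 is the lactone carbonyl carbon, bonded to its exocyclic oxygen, to C1 and to the ring oxygen O8. C1 is a methylene carbon between C2 and C9. C9 bears O8 and an exocyclic double bond to a carbon that carries one hydrogen and a benzyl group. Two molecules stand on the product side. The ketene `[CH2:1]=[C:2]=O` is made up of C1, C2 and the carbonyl oxygen, with C2 as its central carbon and C1 as its methylene end. The benzyl-substituted ketene `[O:8]=[C:9]=CCc1ccccc1` is made up of O8, C9 and the alkylidene carbon with its benzyl group, with C9 as its central carbon. C1-C9 breaks and C2-O8 breaks; these two ring bonds lie opposite each other and share no atom. No new bond joins atoms that were unbonded in the reactant. C1-C2 rises to a double bond, and O8-C9 rises to a double bond. Electronic energies in the gas phase are used throughout; only the level of the energy changes: the geometries are those of B3LYP-D3(BJ)/def2-SVP; a reaction energy is the difference between the separate, relaxed molecules of the two sides. This step's reaction energy is 28.9 kcal/mol at M06-2X/def2-TZVP and 30.1 kcal/mol at ωB97M-V/def2-TZVP: a shift of +1.2 kcal/mol. Within the class, over 54 counted steps, the same change of level shifts the reaction energy by +1.3 kcal/mol in the median, by +0.9 kcal/mol to +2.4 kcal/mol in eight of ten; this step is among those counted and lies inside that span. For a further step of this class, the class's rule gives its reaction energy at ωB97M-V/def2-TZVP as the one at M06-2X/def2-TZVP plus 1.3 kcal/mol, allowing 1.1 kcal/mol, as far as that span reaches from the median; the margin tells how well the one level can stand in for the other in this class, not how accurate either is. Applied to this step, the rule turns 28.9 kcal/mol into 30.2 kcal/mol (plus 1.3 kcal/mol), where ωB97M-V/def2-TZVP gives 30.1 kcal/mol; 0.1 kcal/mol apart, inside the margin.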